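`c1ccc([C:1]#[N+:5][S-:3])cc1.CO[CH:7]=[CH2:4]`

Two bonds have to be made, C1-C4 and S3-C7, and no bond is drawn as broken outright. C4-C7 drops to a single bond. C1-N5, a triple bond as drawn in `c1ccc([C:1]#[N+:5][S-:3])cc1`, appears as a double bond in `CO[C@@H:7]1[S:3][N:5]=[C:1](c2ccccc2)[CH2:4]1`. The chain of three atoms C1, N5 and S3 carries a formal positive charge on N5 and a formal negative charge on S3, and C1 bears a phenyl ring. The two ends of this chain, C1 and S3, are the atoms that take up the new bonds. The other reactant, `CO[CH:7]=[CH2:4]`, offers the carbon-carbon double bond C4-C7: C4 is a methylene end and C7 bears a methoxy group. C1 joins C4 and S3 joins C7, so the chain and the alkene close a ring. Both formal charges are gone in the drawn product. The product is a five-membered ring holding one sulfur, one nitrogen and three carbons. The phenyl ring and the methoxy group stay on the carbons that carried them, and the carbon between these two is a methylene group. C7 in the product carries four different substituents: a hydrogen, the methoxy group, S3 and C4.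

Where on the path does the transition state lie? How high is the barrier? Do the two new bonds change together or one after the other? And what energy and what distances does the path reach at the product end?

The reaction can be followed through two distances, each with its bond order: the one between C1 and C4 and the one between S3 and C7. The bond orders are of Wiberg's kind, in the IAO basis. Barriers are counted from the complex of the two partners; unless something else is named they are given in electronic energy, in the gas phase, at B3LYP-D3(BJ)/def2-SVP. The place to begin is the reactant end, with these same two pairs of atoms in view. 2% into the stretch of the path in which the bonds change, the electronic energy at B3LYP-D3(BJ)/def2-SVP in the gas phase stands at 8.0 kcal/mol above the complex of the two partners; C1-C4 is 2.66 Å long (bond order 0.06), S3-C7 is 3.21 Å long (0.05). The next place to look at is the top of the energy profile, where the same two pairs of atoms are read again. 28% into that stretch the energy stands at 11.7 kcal/mol; C1-C4 is 2.23 Å long (bond order 0.29), S3-C7 is 3.00 Å long (0.17). The transition state lies at 28% of the stretch of the path in which the bonds change, and judged by how far the bond changes have come, the transition state is early. For the height of this saddle point, the calculation gives an 11.7 kcal/mol barrier in electronic energy above the complex of the two partners at B3LYP-D3(BJ)/def2-SVP in the gas phase. Beside it stands a 15.0 kcal/mol barrier in electronic energy above the complex of the two partners at ωB97M-V/def2-TZVP//B3LYP-D3(BJ)/def2-SVP in the gas phase.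

The two new bonds come next. C1-C4 is half changed at 38% of the stretch of the path in which the bonds change, and S3-C7 is half changed at 54% of that stretch. The path runs in one stage. The final place to look at is the product end of the stretch, where the five-membered ring of the product has to appear. 98% into the stretch of the path in which the bonds change, the electronic energy at B3LYP-D3(BJ)/def2-SVP in the gas phase stands at 29.1 kcal/mol below the complex of the two partners; C1-C4 is 1.53 Å long (bond order 0.98), S3-C7 is 2.09 Å long (0.82).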